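Bonds to make in `C1CC1[N+:8](=[CH2:3])[O-:5].C[CH:1]=[S:2]>>C[C@@H:1]1[O:5][N:8](C2CC2)[CH2:3][S:2]1`: C3-S2 and O5-C1. As drawn, from left to right, this step is a 1,3-dipolar cycloaddition of a nitrone to a thiocarbonyl group. Left side, note to self: the nitrone has C3 as a methylene end, double-bonded to N8, and O5 as a singly bonded oxygen with the negative formal charge. N8 has the positive formal charge and also bears a cyclopropyl group, a three-membered carbon ring. The partner is the thiocarbonyl compound: C1 bears a methyl group and a hydrogen and is double-bonded to S2. Right side: one neutral molecule, a saturated five-membered ring running C1, O5, N8, C3, S2 and back to C1. C3-N8 drops to a single bond. S2-C1 drops to a single bond. The formal charges on N8 and O5 are gone on the product side. C1 is now a stereocentre, drawn as one configuration, holding the methyl group, a hydrogen, O5 and S2. A reaction energy is the difference between the separate, relaxed molecules of the two sides; all energies are electronic energies in the gas phase; only the level of the energy changes: the geometries are those of B3LYP-D3(BJ)/def2-SVP. For this step the calculation gives a reaction energy of -24.5 kcal/mol at B3LYP/def2-SVP and of -30.8 kcal/mol at B3LYP-D3(BJ)/def2-SVP, a shift of -6.3 kcal/mol. In this class, with 40 steps counted, the shift has a median of -7.9 kcal/mol, eight of ten from -9.8 kcal/mol to -6.5 kcal/mol; this step is among those counted and lies over that span. On a further step of the class, the reaction energy at B3LYP-D3(BJ)/def2-SVP is estimated as the one at B3LYP/def2-SVP less 7.9 kcal/mol, allowing 1.9 kcal/mol (how far the span above reaches from its median); such a margin covers the move from one level to the other and says nothing of the error left at the second. On this step: -24.5 kcal/mol less 7.9 kcal/mol gives -32.4 kcal/mol, where B3LYP-D3(BJ)/def2-SVP gives -30.8 kcal/mol; 1.6 kcal/mol apart, inside the margin; a step beyond the span's end nearer the median can still lie inside the margin, which is the span's longer side.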